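`Clc1ccc(C2([S@@H+:7][SiH2-:9])CC2)cc1>>Clc1ccc(C2([S:7][SiH3:9])CC2)cc1`

`CC(C)(C)C1([S@@H+:7][SiH2-:9])CC1>>CC(C)(C)C1([S:7][SiH3:9])CC1`

The two reactions shown share their class: either one, taken from left to right as drawn, is a shift of a hydrogen from sulfur to silicon in the Lewis adduct of a silylene with a single thiol molecule, the second half of the insertion into the S-H bond, computed in the gas phase.

Both reactions are built on a three-membered carbon ring, one carbon of which bears two substituents. One of these substituents is the sulfur atom S7, and the other is the group that varies. On the left-hand side of each reaction, S7 is bonded to that ring carbon, to H7 and to Si9, and it is drawn with a positive formal charge. Si9 is drawn with a negative formal charge and also holds two other hydrogens. On the right-hand side of each reaction stands a molecule drawn with no formal charges: S7 is bonded to the ring carbon and to Si9, and Si9 holds three hydrogens, the former H7 among them. For both reactions, the Si9-H7 bond is new on the right-hand side and the S7-H7 bond is gone. The one changed group is the substituent beside S7 on the ring carbon: the 4-chlorophenyl member carries a benzene ring with chlorine at its para position there, and the tert-butyl member carries a carbon with three methyl groups. On each side of each reaction, this group stands on neither S7 nor Si9; it is attached to the ring carbon bonded to S7, one atom removed from S7.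

The level B3LYP-D3(BJ)/def2-SVP and the gas phase are common to the four reaction energies; neither kind of energy has structures of its own: structures and harmonic frequencies are those of B3LYP-D3(BJ)/def2-SVP; both reaction energies are defined alike: the difference between the reactant and the product, each at its lowest located minimum, with the left-hand side subtracted; which member has the lower, that is the more negative, reaction energy is said only for differences above 1.0 kcal/mol; in the zero-point-corrected energy each molecule's electronic energy is raised by the zero-point energy of its harmonic vibrations.

In electronic energy, -44.3 kcal/mol is computed as the reaction energy of the 4-chlorophenyl member, -42.0 kcal/mol as that of the tert-butyl member; the 4-chlorophenyl member's reaction energy is the lower of the two, by 2.3 kcal/mol.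

In the zero-point-corrected energy the 4-chlorophenyl member shows a reaction energy of -43.5 kcal/mol, the tert-butyl member one of -41.3 kcal/mol: a difference of 2.2 kcal/mol, and the 4-chlorophenyl member lies lower.

On paper, the tert-butyl member's reaction forwards and the 4-chlorophenyl member's backwards add up to an exchange, whose energy is the tert-butyl member's reaction energy less the 4-chlorophenyl member's.

Between electronic energy and the zero-point-corrected energy the shifts in reaction energy are +0.8 kcal/mol for the 4-chlorophenyl member, +0.7 kcal/mol for the tert-butyl member: the difference goes from +2.3 kcal/mol to +2.2 kcal/mol, a change of 0.1 kcal/mol.

In this class, where 123 pairs of 117 reactions are counted, the median sizes are 0.8 kcal/mol for the shift of a reaction energy and 0.1 kcal/mol for the change of a difference; in eight pairs out of ten the change stays at 0.2 kcal/mol or less; of 60 pairs with a lower member in electronic energy, that member is still the lower in the zero-point-corrected energy in 54, the other one in none, and the call is too close in 6; the pairs counted for the class include this pair.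

On a further pair from this class, no correction is applied: the difference in electronic energy is taken over in the zero-point-corrected energy, and eight times out of ten that misses by 0.2 kcal/mol or less; the lower member stays the lower in 54 of 60 pairs that can be ranked; a difference changes by 0.1 kcal/mol in the median, a reaction energy on its own shifts by 0.8 kcal/mol: at least twice as much; agreement between the two settings is counted; the accuracy of the harmonic treatment is a separate matter.

Held against that rule, this pair's difference changes by 0.1 kcal/mol, within the rule's 0.2 kcal/mol; and the 4-chlorophenyl member keeps the lower reaction energy from electronic energy to the zero-point-corrected energy.

How often such an estimate holds was counted on some computed cases of the class; for further cases it may hold less often.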